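Which bonds between the labelled atoms have to be made and broken in `Fc1c(F)c(F)c([C@@:11]23[CH:5]=[CH:4][C@@H:9]([CH:2]=[CH:6]2)[CH2:3][CH2:7]3)c(F)c1F>>Fc1c(F)c(F)c(-[c:11]2[cH:5][cH:4][cH:9][cH:2][cH:6]2)c(F)c1F.[CH2:3]=[CH2:7]`, and what barrier does this step have?

As drawn, from left to right, this step is a retro-Diels-Alder loss of an alkene from a bicyclooctadiene to an arene.

C11-C7 and C9-C3 are the two bonds that break, and the drawing marks no bond that forms between atoms that were apart. In the reactant, C11 and C9 are the bridgeheads of a bicyclic core, and three two-carbon bridges join them. One bridge is C5 and C4, linked by a double bond; another is C6 and C2, also linked by a double bond; the third is the saturated pair C7 and C3. C5, C6 and C7 stand on C11, while C4, C2 and C3 stand on C9. Any two bridges, with the two bridgeheads, make a six-membered ring. C11 bears no hydrogen: its fourth bond goes to a pentafluorophenyl ring, with fluorine on each of the five ring carbons that carry no other substituent. C9 bears one hydrogen, as do C5, C4, C2 and C6, and C3 and C7 are methylene carbons.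

C3-C7 rises to a double bond, and this pair of carbons leaves as ethene, `C=C`. New in `Fc1c(F)c(F)c(-[c:11]2[cH:5][cH:4][cH:9][cH:2][cH:6]2)c(F)c1F` is a benzene ring built from C11, C5, C4, C9, C2 and C6: C11 now bears the pentafluorophenyl ring as a ring carbon, and C9 is a ring carbon with its hydrogen.

Geometries from B3LYP-D3(BJ)/def2-SVP; on them electronic energies in the gas phase, barriers from the reactant at its lowest located minimum.

The barrier of this step: 30.7 kcal/mol at M06-2X/def2-TZVP; 34.0 kcal/mol at ωB97M-V/def2-TZVP; the move, +3.3 kcal/mol.

That move has a median of +3.2 kcal/mol in its class (124 steps computed alike) and runs from +2.9 kcal/mol to +3.5 kcal/mol in eight of ten: this step lies inside that span.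

For a next step computed alike expect the barrier at ωB97M-V/def2-TZVP within 0.3 kcal/mol of its barrier at M06-2X/def2-TZVP plus the class's median: in the class itself that held for eight of ten or more of the steps.

With nothing added this step's barriers at M06-2X/def2-TZVP and at ωB97M-V/def2-TZVP lie 3.3 kcal/mol apart; once the median is added the distance is 0.1 kcal/mol (the sum: 33.9 kcal/mol): within the allowance.

This step is itself among the 124 steps counted.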